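How far does the reaction energy of the step `COC(=O)c1cccc([C:3]#[N+:4][S-:6])c1.Cl[C:7]#[CH:9]>>COC(=O)c1cccc(-[c:3]2[n:4][s:6][c:7](Cl)[cH:9]2)c1` shift with the change of level, does this step go with its class, and what margin belongs on a further step of that class?

Two bonds have to be made, C3-C9 and S6-C7. What has to give way is one multiple bond in each partner: C3-N4 in the nitrile sulfide and C9-C7 in the alkyne, each drawn triple on the left and as a ring bond on the right. As drawn, from left to right, this step is a 1,3-dipolar cycloaddition of a nitrile sulfide to an alkyne.

The left side holds two molecules. The first, `COC(=O)c1cccc([C:3]#[N+:4][S-:6])c1`, is a benzene ring carrying a methyl ester group and, meta to it, the nitrile sulfide unit: C3 is bonded to the benzene ring and triple-bonded to N4, N4 has a formal positive charge, and the terminal S6 has a formal negative charge. The second, `[CH:9]#[C:7]Cl`, is the alkyne, with chlorine on C7 and hydrogen on C9. The right side holds one molecule, `COC(=O)c1cccc(-[c:3]2[cH:9][c:7](Cl)[s:6][n:4]2)c1`, an isothiazole: an uncharged five-membered ring of three carbons, one nitrogen and one sulfur, with a benzene ring attached. The new C3-C9 bond joins the carbon that bears the aryl group to the carbon that bears hydrogen. The new S6-C7 bond joins the sulfur to the carbon that bears chlorine. The formal charges on N4 and S6 are gone on the product side.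

The energies are electronic, in the gas phase; each reaction energy is taken between the separate, relaxed molecules of the two sides; one set of geometries, optimised at B3LYP-D3(BJ)/def2-SVP, serves both levels. At B3LYP/def2-SVP this step's reaction energy is -77.9 kcal/mol; at B3LYP-D3(BJ)/def2-SVP it is -85.1 kcal/mol; that is a shift of -7.2 kcal/mol. Among the 396 steps counted for this class, the median shift is -8.8 kcal/mol, with eight of ten between -10.6 kcal/mol and -7.0 kcal/mol; this step is among those counted and lies inside that span. For a further step of this class, the class's rule gives its reaction energy at B3LYP-D3(BJ)/def2-SVP as the one at B3LYP/def2-SVP less 8.8 kcal/mol; the margin is 1.8 kcal/mol, as far as that span reaches from the median; that margin is on the change of level alone. Worked on this step, -77.9 kcal/mol less 8.8 kcal/mol makes -86.7 kcal/mol; at B3LYP-D3(BJ)/def2-SVP the calculation gives -85.1 kcal/mol; the difference, 1.6 kcal/mol, is inside the margin.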